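A: Look at what sits where in `C[C:1](C)([C:4]#N)[CH2:7][O:6]O>>C[C:1](C)([O:6]O)[CH2:7][C:4]#N`. C1 carries two methyl groups and the cyano group, whose carbon is C4. Its neighbour C7 is a methylene carbon that carries the hydroperoxy group through O6.

B: What has to change?

A: C1-C4 breaks and C7-O6 breaks, while C7-C4 forms and C1-O6 forms. The cyano group and O6 trade carbons.

B: What would one expect from the structures alone?

A: The forecaster expected no radical or ionic intermediate to lean on. It reasoned that two partial bond breakings would have to be paid for at once.

B: And the sequence at the oxygen?

A: The forecaster thought that C1 would grow electron poor and pull at the lone pair of O6. It expected C7-O6 to stretch and weaken first, with C1-O6 closing only after the saddle.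

B: Would that make one smooth passage?

A: The forecaster argued that the cyano group could bridge both carbons with ease and that the oxygen transfer would be stiffer. It expected the carbon-carbon exchange and the carbon-oxygen exchange to be staggered, so it concluded that the path would run in two stages around its one saddle.

B: And the position of the saddle?

A: The forecaster judged reactant and product to be close in energy, so it expected a central transition state.

B: Then to the calculation. What ground does it stand on?

A: The level is B3LYP-D3(BJ)/def2-SVP in the gas phase and the energies are given in electronic energy, unless something else is named; a barrier is counted from the minimum at the reactant end of the path. By bond order is meant the Wiberg bond order in the IAO basis, by charge the IAO charge.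

B: Which bond do we read first?

A: Take C1-C4, with the other three beside it: 25% into the stretch of the path in which the bonds change, the electronic energy at B3LYP-D3(BJ)/def2-SVP in the gas phase stands at 67.6 kcal/mol above the minimum at the reactant end of the path; C7-C4 is 2.39 Å long (bond order 0.05), C1-O6 is 2.17 Å long (0.09), C1-C4 is 2.15 Å long (0.56), C7-O6 is 1.52 Å long (0.82).

B: At C1, which of the two bonds changes sooner, C1-C4 or C1-O6?

A: Along the path C1-O6 lags behind C1-C4. The blind forecast that the path would run in two stages does not hold: along the path the bonds change in one stage. For the pair at O6, the forecast that C7-O6 would change before C1-O6 along the path has the numbers leaning in its favour: they put C7-O6 ahead, though not by enough on every measure for a firm call.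

B: Where does the transition state lie?

A: The transition state lies at 48% of the stretch of the path in which the bonds change. The blind forecast that the transition state would be central holds: judged by how far the bond changes have come at the transition state, 50% on average (under 40% early, over 60% late), the transition state is central; the per cent of the stretch says where it lies on the way, which is another measure.

B: How high is it?

A: On the same geometry the calculation finds a barrier in electronic energy above the minimum at the reactant end of the path at ωB97M-V/def2-TZVP//B3LYP-D3(BJ)/def2-SVP in the gas phase that comes to 91.4 kcal/mol. Beside it stands a barrier in electronic energy above the minimum at the reactant end of the path at B3LYP-D3(BJ)/def2-SVP in the gas phase that comes to 88.6 kcal/mol. The blind forecast of 55.0 kcal/mol for the barrier in electronic energy above the minimum at the reactant end of the path at B3LYP-D3(BJ)/def2-SVP in the gas phase came out 33.6 kcal/mol too low.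

B: What comes next along the path, at C7?

A: Now read C7-C4 and C7-O6: 75% into the stretch of the path in which the bonds change, the electronic energy at B3LYP-D3(BJ)/def2-SVP in the gas phase stands at 58.6 kcal/mol above the minimum at the reactant end of the path; C7-C4 is 1.84 Å long (bond order 0.82), C1-O6 is 1.90 Å long (0.63), C1-C4 is 2.46 Å long (0.02), C7-O6 is 2.09 Å long (0.09). At 75% of that stretch the path is not yet at its end: the energy there lies 64.8 kcal/mol above the minimum at the product end of the path. The step comes with a reaction energy in electronic energy between the minima at the two ends of the path at B3LYP-D3(BJ)/def2-SVP in the gas phase that comes to -6.2 kcal/mol. At this level the step runs further downhill than the forecaster expected when it judged reactant and product to be close in energy.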